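`C/[CH:2]=[CH:1]/[CH:4]=[CH2:8].N#CCOC(=O)[CH:7]=[CH2:5]`

Two new single bonds have to be made in this step, C8-C5 and C2-C7, and no bond is broken outright. The diene `[CH2:8]=[CH:4]/[CH:1]=[CH:2]/C` carries a methyl group on C2 and ends in the methylene carbon C8; its backbone runs C2, C1, C4, C8. The second molecule, `[CH2:5]=[CH:7]C(=O)OCC#N`, is an acrylic ester of a cyanomethyl alcohol, with the ester group on C7 and a methylene end at C5. As drawn, C8-C4 drops to a single bond, C1-C2 drops to a single bond, C5-C7 drops to a single bond, and C4-C1 rises to a double bond. The labelled equation is `C/[CH:2]=[CH:1]/[CH:4]=[CH2:8].N#CCOC(=O)[CH:7]=[CH2:5]>>C[C@@H:2]1[CH:1]=[CH:4][CH2:8][CH2:5][C@@H:7]1C(=O)OCC#N`. The product `C[C@@H]1C=CCC[C@@H]1C(=O)OCC#N` is a cyclohexene in which the methyl-bearing carbon and the ester-bearing carbon are neighbours.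

At the saddle point the reacting atoms form a ring of six atoms, the diene is s-cis and the approach is endo. The saddle point and the minima on both sides of it were optimised at B3LYP-D3(BJ)/def2-SVP in the gas phase. The other levels considered are single points on those same geometries. What is open is this: how high is the barrier at the level of the geometries, and what does each of the other levels give for the same saddle point? What do they give for the reaction energy?

A convention comes before any energy: what follows is electronic energy at B3LYP-D3(BJ)/def2-SVP in the gas phase wherever nothing else is named, with each barrier counted from the separated molecules. For the approach of the two molecules, the optimisation level yields a barrier in electronic energy above the separated molecules at B3LYP-D3(BJ)/def2-SVP in the gas phase that comes to 5.3 kcal/mol. Keeping the basis set of the optimisation, the next single point has a barrier in electronic energy above the separated molecules at PBE0-D3(BJ)/def2-SVP//B3LYP-D3(BJ)/def2-SVP in the gas phase that comes to 3.6 kcal/mol. With the other basis set, the computed result is a barrier in electronic energy above the separated molecules at PBE0-D3(BJ)/def2-TZVP//B3LYP-D3(BJ)/def2-SVP in the gas phase that comes to 7.1 kcal/mol. The remaining single point delivers a barrier in electronic energy above the separated molecules at M06-2X/def2-TZVP//B3LYP-D3(BJ)/def2-SVP in the gas phase that comes to 11.9 kcal/mol.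

The reaction energies are taken in the same order of levels. Ring closure to the cyclohexene comes with a reaction energy in electronic energy between the separate, relaxed molecules of the two sides at B3LYP-D3(BJ)/def2-SVP in the gas phase that comes to -43.7 kcal/mol. The calculation then finds a reaction energy in electronic energy between the separate, relaxed molecules of the two sides at PBE0-D3(BJ)/def2-SVP//B3LYP-D3(BJ)/def2-SVP in the gas phase that comes to -53.8 kcal/mol. After this stands a reaction energy in electronic energy between the separate, relaxed molecules of the two sides at PBE0-D3(BJ)/def2-TZVP//B3LYP-D3(BJ)/def2-SVP in the gas phase that comes to -47.7 kcal/mol. The fourth value is a reaction energy in electronic energy between the separate, relaxed molecules of the two sides at M06-2X/def2-TZVP//B3LYP-D3(BJ)/def2-SVP in the gas phase that comes to -43.4 kcal/mol.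

There remain the shifts of the barrier against the level of the geometries. Going from B3LYP-D3(BJ)/def2-SVP to PBE0-D3(BJ)/def2-SVP//B3LYP-D3(BJ)/def2-SVP, in electronic energy in the gas phase, lowers the barrier, counted from the separated molecules, by 1.7 kcal/mol. Going from B3LYP-D3(BJ)/def2-SVP to PBE0-D3(BJ)/def2-TZVP//B3LYP-D3(BJ)/def2-SVP, in electronic energy in the gas phase, raises the barrier, counted from the separated molecules, by 1.8 kcal/mol. Going from B3LYP-D3(BJ)/def2-SVP to M06-2X/def2-TZVP//B3LYP-D3(BJ)/def2-SVP, in electronic energy in the gas phase, raises the barrier, counted from the separated molecules, by 6.6 kcal/mol.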